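What sits at the reacting atoms of `CC(C)[C@@H:9]1[C:2](=O)[CH:7]=[C:4]1C(F)(F)F>>CC(C)/[CH:9]=[C:4](/C(F)(F)F)[CH:7]=[C:2]=O`? In the four-membered ring of the reactant, C9 carries an isopropyl group and one hydrogen, and C4 carries a trifluoromethyl group. C2 is the carbonyl carbon, with its oxygen attached by a double bond, and it lies between C9 and C7. C7 bears one hydrogen and is joined to C4 by the ring's carbon-carbon double bond. C9 is a stereocentre and is bonded to C4.

As drawn, from left to right, this step is an electrocyclic ring opening of a cyclobutenone to a vinylketene.

Which bonds change? C2-C9 breaks, and the ring opens. C4-C9 rises to a double bond. C7-C4 drops to a single bond. C2-C7 rises to a double bond.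

What is new in the product `CC(C)/[CH:9]=[C:4](\[CH:7]=[C:2]=O)C(F)(F)F`? It is an open chain. C2 now has two double bonds, one to C7 and one to its oxygen, and stands at the end of the chain. C9 is no longer a stereocentre, and the new double bond to C4 is drawn with the isopropyl and trifluoromethyl groups trans.

The geometries come from B3LYP-D3(BJ)/def2-SVP; the barriers, electronic energies in the gas phase, count from the minimum at the reactant end of the path. 30.7 kcal/mol at M06-2X/def2-TZVP, 31.4 kcal/mol at ωB97M-V/def2-TZVP: this step's barrier moves by +0.7 kcal/mol between the two. Of its class 127 steps are computed alike: for them that move has a median of +1.0 kcal/mol, and eight of ten lie between +0.6 kcal/mol and +1.5 kcal/mol: this step lies inside that span. The barrier at ωB97M-V/def2-TZVP of a next step computed alike is estimated by its barrier at M06-2X/def2-TZVP with the class's median added, give or take 0.5 kcal/mol: no fewer than eight of ten counted steps lay within the allowance. With no median added, this step's two barriers, 30.7 kcal/mol and 31.4 kcal/mol, are 0.7 kcal/mol apart; counting the median in, the sum is 31.7 kcal/mol, the distance 0.3 kcal/mol: within the allowance. This step is one of the 127 steps counted.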